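`C[C:8]([N+](=O)[O-])=[CH2:9].Clc1ccc([C:2](=[O:1])[O:4][OH:5])cc1`

Start with the alkene: in `C[C:8]([N+](=O)[O-])=[CH2:9]` the nitro group and a methyl group both sit on C8, while C9 is a bare methylene end. The oxidant holds its reacting atoms in a row: O5 carries H5 and is joined to O4, and O4 sits on the carbonyl carbon C2, which has O1 as its carbonyl oxygen. The whole change is drawn in `C[C:8]([N+](=O)[O-])=[CH2:9].Clc1ccc([C:2](=[O:1])[O:4][OH:5])cc1>>C[C@:8]1([N+](=O)[O-])[CH2:9][O:5]1.Clc1ccc([C:2]([OH:1])=[O:4])cc1`. C9-O5 and C8-O5 form, so O5 ends up bridging C8 and C9, H5 goes over to O1, and O5-O4 breaks. As drawn, C9-C8 drops to a single bond, O4-C2 rises to a double bond and C2-O1 drops to a single bond.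

The one change is the group on C2: the 4-chlorophenyl member uses `[O:1]=[C:2]([O:4][OH:5])c1ccc(Cl)cc1`, and the 3-cyanophenyl member uses `N#Cc1cccc([C:2](=[O:1])[O:4][OH:5])c1`. C2 gains no bond and loses none as drawn, but it stands next to O1, which takes up H5, and next to O4, which lets go of O5.

The forecaster reasoned that both groups would draw electron density away, and that this would make O5 more electrophilic and ease the charge gathering on O4 and O1. The forecaster judged the meta cyano group to be the stronger pull, since a para chlorine would give some of its pull back through lone-pair donation. It expected the 3-cyanophenyl peracid to be the more reactive oxidant, with the lower barrier. The forecaster thought the effect would be damped on its way through the ring and the carbonyl, and it guessed a figure for the gap on that reasoning.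

For the energies, the level is ωB97M-V/def2-TZVP//B3LYP-D3(BJ)/def2-SVP in the gas phase, the energies are given in electronic energy and a barrier is counted from the separated molecules, unless something else is named. The blind forecast that the 3-cyanophenyl member would have the lower barrier holds: the barrier in electronic energy above the separated molecules at ωB97M-V/def2-TZVP//B3LYP-D3(BJ)/def2-SVP in the gas phase for the 4-chlorophenyl member, 27.7 kcal/mol, is higher than that for the 3-cyanophenyl member, 26.5 kcal/mol. On the size of the gap, the blind forecast of 0.8 kcal/mol for the gap by which the 3-cyanophenyl member would lie below the other, both barriers taken in electronic energy above the separated molecules at ωB97M-V/def2-TZVP//B3LYP-D3(BJ)/def2-SVP in the gas phase, came out 0.4 kcal/mol too small, which counts as a hit. Going from one member to the other, the barrier in electronic energy above the separated molecules at ωB97M-V/def2-TZVP//B3LYP-D3(BJ)/def2-SVP in the gas phase of the 3-cyanophenyl member lies 1.2 kcal/mol below that of the 4-chlorophenyl member.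

Now the two transition states, bond by bond; the bond orders are of Wiberg's kind, in the IAO basis, at B3LYP-D3(BJ)/def2-SVP. The transition state is early in both members. Start at O1, the atom beside C2 that takes up H5: the share of its change in bond order that H5-O1 has made at the transition state of the 4-chlorophenyl member, 17%, is smaller than that at the transition state of the 3-cyanophenyl member, 24%. H5-O1 and O5-H5 are about equally far along at the transition state of the 4-chlorophenyl member. Then comes the peroxide link, set against that same bond: at the transition state of the 4-chlorophenyl member, H5-O1 is less advanced than O5-O4, and at the transition state of the 3-cyanophenyl member, O5-O4 is further along than H5-O1.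

On the alkene side, O5-O4 and C9-O5 are about equally far along at the transition state of the 4-chlorophenyl member, and at the transition state of the 3-cyanophenyl member, O5-O4 and C9-O5 are about equally far along. At the substituted carbon, at the transition state of the 4-chlorophenyl member, C8-O5 is less advanced than O5-O4. Across the remaining bonds, the two members are about the same in the mean share of their change in bond order that the several forming and breaking bonds have made, the share of its change in bond order that C9-O5 has made, the share of its change in bond order that C8-O5 has made, the share of its change in bond order that O5-H5 has made, the share of its change in bond order that O5-O4 has made and the synchronicity, all at the transition state.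

Where the step ends, the reaction energy in electronic energy between the separate, relaxed molecules of the two sides at ωB97M-V/def2-TZVP//B3LYP-D3(BJ)/def2-SVP in the gas phase for the 4-chlorophenyl member, -50.4 kcal/mol, and that for the 3-cyanophenyl member, -51.0 kcal/mol, are about the same. One more look at the barriers, at the level used for the geometries: the barrier in electronic energy above the separated molecules at B3LYP-D3(BJ)/def2-SVP in the gas phase for the 4-chlorophenyl member, 16.1 kcal/mol, and that for the 3-cyanophenyl member, 15.2 kcal/mol, are about the same.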